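`C[C:1](C)=[S+:9][O-:5].O=C/[CH:3]=[CH:8]/C(F)(F)F`

Look for two new bonds, C1-C8 and O5-C3, in the reaction as drawn: `C[C:1](C)=[S+:9][O-:5].O=C/[CH:3]=[CH:8]/C(F)(F)F>>C[C:1]1(C)[S:9][O:5][C@H:3](C=O)[C@H:8]1C(F)(F)F`. The step drawn here, read from left to right, is a 1,3-dipolar cycloaddition of a sulfine (a thiocarbonyl oxide) to an alkene.

So what do you have on the left? The sulfine carries two methyl groups on C1, and C1 is double-bonded to S9. S9 has a formal positive charge and bears O5, which has a formal negative charge. Which atoms of this molecule take up the new bonds? Its two ends, C1 and O5, with S9 between them.

Now turn to the partner. The alkene has its double bond between C3 and C8. C3 carries one hydrogen and a formyl group, while C8 carries one hydrogen and a trifluoromethyl group. The double bond is drawn trans, with the formyl group and the trifluoromethyl group on opposite sides of it.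

How do the ends pair up? C1 joins C8, the carbon with the trifluoromethyl group, and O5 joins C3, the carbon with the formyl group. What else changes in the drawing? C1-S9 drops to a single bond, and C8-C3 drops to a single bond. Does any bond break outright? No, each bond of the two reactants stays in the product at some order.

The product has a new five-membered ring, running C1, S9, O5, C3, C8, and it carries no formal charges. C3 and C8 are now stereocentres. The transition state in the calculation is endo, with the formyl group s-trans to the reacting C3-C8 double bond, and at it the reacting atoms form a ring of five atoms.

On geometries from B3LYP-D3(BJ)/def2-SVP throughout: electronic energies in the gas phase, with barriers from the separated molecules. At B3LYP-D3(BJ)/def2-SVP this step's barrier is 10.1 kcal/mol, at B3LYP-D3(BJ)/def2-TZVP 21.4 kcal/mol: a move by +11.3 kcal/mol. The 423 steps of its class computed alike show +9.3 kcal/mol in the median for that change, eight of ten between +7.8 kcal/mol and +11.0 kcal/mol: this step lies over the upper end of that span. For a next step of this class computed alike: add the class's median to the barrier at B3LYP-D3(BJ)/def2-SVP and allow for 1.7 kcal/mol: so near the sum came to the barrier at B3LYP-D3(BJ)/def2-TZVP in eight of ten or more of these steps. On this step itself 10.1 kcal/mol with the median added gives 19.4 kcal/mol, 2.0 kcal/mol from the 21.4 kcal/mol at B3LYP-D3(BJ)/def2-TZVP: outside that allowance.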